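`C=C/[CH:9]=[N+:3](/C)[O-:8].C[C:7]#[CH:6]`

Ring of atoms where the bonds change: five atoms, C9, N3 and O8 from one molecule, C7 and C6 from the other. Drawn out, the step is `C=C/[CH:9]=[N+:3](/C)[O-:8].C[C:7]#[CH:6]>>C=C[C@@H:9]1[N:3](C)[O:8][CH:6]=[C:7]1C`. As drawn, from left to right, this step is a 1,3-dipolar cycloaddition of a nitrone to an alkyne.

Left side, two molecules. The nitrone `C=C/[CH:9]=[N+:3](/C)[O-:8]` has a vinyl group and a hydrogen on C9, a methyl group on N3, and formal charges, plus on N3 and minus on O8. The alkyne `C[C:7]#[CH:6]` is terminal: C6 carries a hydrogen, C7 a methyl group. Right side, one neutral molecule, `C=C[C@@H:9]1[N:3](C)[O:8][CH:6]=[C:7]1C`. New on the product side are C9-C7 and O8-C6: the methyl-bearing alkyne carbon ends up on the vinyl-bearing carbon of the nitrone, the hydrogen-bearing alkyne carbon on oxygen. No bond is gone outright. C9-N3 drops to a single bond. C7-C6, triple on the left, is a double bond on the right. The formal charges on N3 and O8 are gone. C9 is a stereocentre in the product, drawn as one hand.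

A single level serves throughout, B3LYP-D3(BJ)/def2-SVP in the gas phase, for geometries and harmonic frequencies too; in this class two molecules become one; each reaction energy is the difference between the separate, relaxed molecules of the two sides: what the product side has, less what the reactant side has; each species counts as an ideal gas at 1 atm, 298.15 K. This step's reaction energy: -41.0 kcal/mol in electronic energy, -25.4 kcal/mol in free energy; the correction is +15.6 kcal/mol. +12.9 kcal/mol is the entropy term by itself: two freely moving molecules have become one, which trades translation and rotation for vibration; the rest of the correction, +2.7 kcal/mol, is zero-point energy and thermal enthalpy. Over 22,021 computed steps of every class in which two molecules become one (up to 28 non-hydrogen atoms), the correction has a median of +18.1 kcal/mol, and four in five lie between +16.1 kcal/mol and +19.7 kcal/mol; without a class to go by, the estimate is the electronic reaction energy plus 18.1 kcal/mol, give or take 2.0 kcal/mol. That count is mostly of cycloadditions, though, and a whole class of any kind can lie outside its margin, often at about 15 kcal/mol. +16.9 kcal/mol is the median correction of 422 counted steps of this one class; four in five of them lie from +15.4 kcal/mol to +18.3 kcal/mol; the step told here stands inside that range. For a further step of the class: add 16.9 kcal/mol to its electronic reaction energy to obtain the one in free energy; margin 1.5 kcal/mol, as far as that range reaches from the median; neither margin says how accurate a reaction energy is at this level: each measures the spread of the correction. Here the rule by the count of molecules yields -22.9 kcal/mol and the calculation -25.4 kcal/mol: a gap of 2.5 kcal/mol, outside that rule's margin of 2.0 kcal/mol. With the class's median instead, -41.0 kcal/mol plus 16.9 kcal/mol makes -24.1 kcal/mol, 1.3 kcal/mol away from the computed -25.4 kcal/mol, inside the class's margin of 1.5 kcal/mol; on this step the class's rule is the closer of the two.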